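Let us start with what is on the board. The diene is `O=[N+]([O-])/[CH:6]=[CH:3]/[CH:1]=[CH2:8]`: a nitro group sits on C6, C8 is a bare methylene end, and C3 and C1 lie between them. The partner is `O=C1OC[CH:5]=[CH:7]1`, a ring of five atoms in which C7 is bonded to the carbonyl carbon and C5 to the ring methylene next to the ring oxygen. Every path closes a new carbocycle from these six carbons, and the fork lies in who meets whom. On the two meta paths C8-C7 forms and C6-C5 forms. On the two ortho paths C8-C5 forms and C6-C7 forms. Each pairing comes once as endo and once as exo, which gives us four paths from the same two molecules. On all of them C1-C3 rises to a double bond, while C6-C3, C1-C8 and C5-C7 drop to single bonds.

What would one say from the drawing alone? The forecaster reasoned that the nitro group pulls density out of C6, and mistook C8 for the nucleophilic end of the diene, when the nitro group in fact makes C8 the electrophilic end. It reasoned that the carbonyl group should make C5 the electrophilic end of the lactone double bond. From its mistaken view of C8, the forecaster expected that joining C8 to C5 would be the matched pairing, so the ortho paths should come with the smaller barriers. Within each pairing the forecaster thought that endo would sit below exo, through a contact of the carbonyl region with the inner diene carbons.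

Before any energy, the convention: what follows is electronic energy at ωB97M-V/def2-TZVP on geometries from B3LYP-D3(BJ)/def2-SVP in the gas phase wherever nothing else is named, with each barrier counted from the separated molecules. On the ranking, the blind forecast that the barriers would rise in the order the endo ortho path, the exo ortho path, the endo meta path and the exo meta path does not hold: in rising order of the barrier in electronic energy above the separated molecules at ωB97M-V/def2-TZVP//B3LYP-D3(BJ)/def2-SVP in the gas phase: the endo meta path, 17.8 kcal/mol; the exo meta path, 19.1 kcal/mol; the endo ortho path, 21.6 kcal/mol; the exo ortho path, 23.1 kcal/mol.

Now we walk to the saddle points, and one more convention is needed: bond orders are Wiberg bond orders in the IAO basis, at B3LYP-D3(BJ)/def2-SVP. The optimised endo meta structure has 2.24 Å for C8-C7 and 2.24 Å for C6-C5 at the transition state of the endo meta path, and C6-C5 and C8-C7 are about equally far along at the transition state of the endo meta path. Its exo sibling shows 2.25 Å for C8-C7 and 2.25 Å for C6-C5 at the transition state of the exo meta path, and there C8-C7 and C6-C5 are about equally far along at the transition state of the exo meta path. Turning to the other pairing, C8-C5 at the transition state of the endo ortho path, 2.14 Å, is shorter than C6-C7, 2.35 Å. In the calculation, C6-C7 at the transition state of the exo ortho path, 2.33 Å, is longer than C8-C5, 2.17 Å. Setting all four side by side, we get, in rising order of the synchronicity at the transition state: the endo ortho path, 0.80, and the exo ortho path, 0.85, about the same; the endo meta path, 0.99, and the exo meta path, 1.00, about the same. As for the position along the way, the transition state is early in all four paths.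

Back to the barriers, and the two paths that share the meta pairing. By the computed numbers, the endo meta path is favoured over the exo meta path, of the paths computed, and the barrier in electronic energy above the separated molecules at ωB97M-V/def2-TZVP//B3LYP-D3(BJ)/def2-SVP in the gas phase of the exo meta path lies 1.3 kcal/mol above that of the endo meta path. Across the pairings, the barrier in electronic energy above the separated molecules at ωB97M-V/def2-TZVP//B3LYP-D3(BJ)/def2-SVP in the gas phase of the endo ortho path lies 3.8 kcal/mol above that of the endo meta path. The whole set spans a range of 5.3 kcal/mol between the lowest and the highest value of the barrier in electronic energy above the separated molecules at ωB97M-V/def2-TZVP//B3LYP-D3(BJ)/def2-SVP in the gas phase in the series.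

The products remain. Their energies come out, in rising order of the reaction energy in electronic energy between the separate, relaxed molecules of the two sides at ωB97M-V/def2-TZVP//B3LYP-D3(BJ)/def2-SVP in the gas phase: the exo ortho path, -44.5 kcal/mol, and the exo meta path, -43.8 kcal/mol, about the same; the endo ortho path, -41.5 kcal/mol, and the endo meta path, -41.2 kcal/mol, about the same. Does the reaction energy go along with the barrier here? Among the four paths, in three of the four pairs that differ in both, the lower barrier in electronic energy above the separated molecules at ωB97M-V/def2-TZVP//B3LYP-D3(BJ)/def2-SVP in the gas phase goes with the higher reaction energy between the separate, relaxed molecules of the two sides, in the other one with the lower; in two further pairs the barrier differs though the reaction energy does not.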